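In `CCOC(=O)[C:8]#[N+:6][S-:9].Fc1cc(F)cc([C:4]#[N:3])c1>>CCOC(=O)[c:8]1[n:6][s:9][c:4](-c2cc(F)cc(F)c2)[n:3]1` the bonds to be made are C8-N3 and S9-C4; neither exists in the separate molecules.

The step drawn here, read from left to right, is a 1,3-dipolar cycloaddition of a nitrile sulfide to a cyano group.

The first reactant, `CCOC(=O)[C:8]#[N+:6][S-:9]`, offers a chain of three reacting atoms: C8, N6 and S9. C8 is joined to N6 by a triple bond and N6 to S9 by a single bond; as drawn, N6 carries a formal positive charge and S9 a formal negative charge. C8 bears an ethyl ester group, attached through its carbonyl carbon, and S9 has N6 as its sole neighbour. The second reactant, `Fc1cc(F)cc([C:4]#[N:3])c1`, is a benzene ring with a cyano group, C4 triple-bonded to N3, and two fluorine atoms, each meta to that group. C4 is attached to the benzene ring, and N3 is the terminal atom of the cyano group. The new bonds join the ends of the two units: C8, the carbon end of the first reactant, bonds to N3, and S9, its sulfur end, bonds to C4. C8-N6 is a triple bond in the reactant and a double bond in the Kekulé form of the product, and N3-C4 likewise. The product, `CCOC(=O)[c:8]1[n:6][s:9][c:4](-c2cc(F)cc(F)c2)[n:3]1`, has a new five-membered ring of C8, N6, S9, C4 and N3 with no formal charge on it; C8 now bears the ester group and N3, and C4 bears the difluorophenyl ring and S9.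

Both barriers start from the separated molecules; B3LYP-D3(BJ)/def2-SVP, gas phase, is the level of geometries, harmonic frequencies and energies alike; in this class two molecules meet at the saddle point. At absolute zero the vibrations still hold energy, the zero-point energy; its change up to the saddle point corrects the electronic barrier. In electronic energy the barrier is 4.6 kcal/mol, with zero-point energy 5.0 kcal/mol: this step's correction comes to +0.4 kcal/mol. A median correction of +0.9 kcal/mol comes from 38 counted steps of the class; the range +0.6 kcal/mol to +1.3 kcal/mol covers four of five; the step told here lies under that range. The electronic barrier of a further step, raised by 0.9 kcal/mol, estimates the barrier with zero-point energy; the margin, 0.4 kcal/mol, was enough for at least four in five counted steps. On this step the rule predicts 5.5 kcal/mol, the calculation finds 5.0 kcal/mol, 0.5 kcal/mol away, outside the margin.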